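How far along its path does the saddle point of this step lie, and does it stand where its class stands?

Let us begin with what the drawing itself offers, the groups at the reacting atoms: `CC[N+:2](=[CH2:5])[O-:3].NC(=O)[CH:9]=[CH2:6]>>CC[N:2]1[CH2:5][CH2:6][C@@H:9](C(N)=O)[O:3]1`. On the left, the first molecule, `[CH2:5]=[N+:2]([O-:3])CC`, has an ethyl group on N2, and N2 carries the formal positive charge. N2 is joined by a double bond to C5, a methylene end with two hydrogens and no other substituent. N2 is also joined by a single bond to O3, which carries the formal negative charge and has no other neighbour. The second molecule, `[CH2:6]=[CH:9]C(N)=O`, has a carbon-carbon double bond between C6 and C9. C6 is a methylene end with two hydrogens. C9 has one hydrogen and the amide group, whose carbonyl carbon is bonded straight to C9 and whose nitrogen carries two hydrogens. Of the atoms that react, then, C9 bears the amide group and N2 bears the ethyl group, while C5 and C6 bear hydrogens alone.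

As drawn, from left to right, this step is a 1,3-dipolar cycloaddition of a nitrone to an alkene.

Now let us go through the step atom by atom. Two bonds form: C5-C6 joins the two methylene ends, and O3-C9 joins the oxygen to the carbon that bears the amide group. Both form in the same step. No bond breaks outright. C5-N2 drops to a single bond, and C6-C9 drops to a single bond. N2-O3 is drawn as a single bond on both sides of the arrow. The formal charges on N2 and O3 are gone in the product, `CC[N:2]1[CH2:5][CH2:6][C@@H:9](C(N)=O)[O:3]1`, a neutral ring that runs through N2, C5, C6, C9 and O3 and back to N2. The ethyl group stays on N2 and the amide group stays on C9. With its hydrogen, the amide group, O3 and C6 around it, C9 is a stereocentre in the product, drawn with one defined configuration. At the saddle point of this step the reacting atoms form a ring of five atoms, and the shape is endo, with the amide carbonyl group s-cis to the C6-C9 double bond.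

At B3LYP-D3(BJ)/def2-SVP in the gas phase: electronic energies, counted from the complex of the two partners; a bond's progress is the share made of its change in Wiberg bond order between the path's two ends. This step's barrier is 10.7 kcal/mol and its reaction energy -22.8 kcal/mol. The saddle point in numbers: C5-C6 2.06 Å (bond order 0.47) and O3-C9 2.23 Å (bond order 0.29). There the two forming bonds have come 38% of their way on the mean; in its class, 415 steps computed alike, the median is 39% and eight of ten lie between 30% and 42%: this step lies inside that span. Up to a reaction energy of -20.9 kcal/mol, their median, these steps make up the more downhill half, with saddle points at a median of 37%; the other half at 41%: in this class the bonds have come less far at the saddle points of the more downhill steps; this step is of the more downhill half. Its class beside two others computed alike, in the order of their median reaction energies; each gives that median and the median of how far the bonds have come at the saddle points: an intramolecular Diels-Alder reaction, 166 steps: -36.3 kcal/mol, 35%; this step's class, 415 steps: -20.9 kcal/mol, 39%; a Chugaev elimination, 42 steps: +2.6 kcal/mol, 45%. Within 9 points of the median of this step's class: there lie eight of ten or more of its steps, and so much a next step of the class has to allow for; less far the more downhill that next step is.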